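`C/[C:1](O)=[C:8](\C)[CH:6]=[C:3](N)N`

A: The ring in which the bonds change holds four atoms at the saddle point, C1, C3, C6 and C8, and the step as drawn is `C/[C:1](O)=[C:8](\C)[CH:6]=[C:3](N)N>>C[C:1]1(O)[C:3](N)(N)[CH:6]=[C:8]1C`.

B: What do those atoms carry in the reactant?

A: C1 carries a methyl group and a hydroxyl group, C8 a methyl group, C6 a hydrogen, and C3 two amino groups. The carbons run in a chain from C1 through C8 and C6 to C3, with double bonds at C1-C8 and C3-C6.

B: And what changes across the step?

A: C1-C3 forms. C1-C8 drops to a single bond, C3-C6 drops to a single bond, and C8-C6 rises to a double bond. The product as drawn has a ring of four carbons.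

B: Where was the geometry found? And what stands open: how high is the barrier, how large is the reaction energy, and how far do these numbers differ from level to level?

A: The saddle point and the minima on both sides were optimised at B3LYP-D3(BJ)/def2-SVP, and every other level here is a single point on those geometries. The level is B3LYP-D3(BJ)/def2-SVP in the gas phase and the energies are given in electronic energy, unless something else is named; a barrier is counted from the minimum at the reactant end of the path. For this step the calculation finds a barrier of 51.7 kcal/mol in electronic energy above the minimum at the reactant end of the path at B3LYP-D3(BJ)/def2-SVP in the gas phase. The same step carries a reaction energy of 17.1 kcal/mol in electronic energy between the minima at the two ends of the path at B3LYP-D3(BJ)/def2-SVP in the gas phase.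

B: Which level comes next?

A: Next comes a single point with the same basis set. Here the step has a barrier of 53.0 kcal/mol in electronic energy above the minimum at the reactant end of the path at B3LYP/def2-SVP//B3LYP-D3(BJ)/def2-SVP in the gas phase. Its two ends are separated by a reaction energy of 18.3 kcal/mol in electronic energy between the minima at the two ends of the path at B3LYP/def2-SVP//B3LYP-D3(BJ)/def2-SVP in the gas phase.

B: What is the shift in the barrier?

A: Set against B3LYP-D3(BJ)/def2-SVP, B3LYP/def2-SVP//B3LYP-D3(BJ)/def2-SVP raises the barrier, counted from the minimum at the reactant end of the path, by 1.3 kcal/mol, both in electronic energy in the gas phase.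

B: And the level with another basis set?

A: That is one further single point on the same geometries. The step comes out with a barrier of 52.8 kcal/mol in electronic energy above the minimum at the reactant end of the path at M06-2X/def2-TZVP//B3LYP-D3(BJ)/def2-SVP in the gas phase. Its two ends are separated by a reaction energy of 13.5 kcal/mol in electronic energy between the minima at the two ends of the path at M06-2X/def2-TZVP//B3LYP-D3(BJ)/def2-SVP in the gas phase.

B: And the shift for that barrier?

A: Set against B3LYP-D3(BJ)/def2-SVP, M06-2X/def2-TZVP//B3LYP-D3(BJ)/def2-SVP raises the barrier, counted from the minimum at the reactant end of the path, by 1.1 kcal/mol, both in electronic energy in the gas phase.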